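Notes to self on the boat path of this allyl vinyl ether. The forecaster saw the drawn structures, the list of bonds that change, and the level and medium that were asked for. It saw no energy, no length and no bond order from the calculation.

What the drawing says. The reactant is `FC(F)(F)/[CH:7]=[CH:2]\[O:5][CH2:4][CH:8]=[CH2:1]` and the product is `FC(F)(F)[C@@H:7]([CH2:1][CH:8]=[CH2:4])[CH:2]=[O:5]`. C7 bears the trifluoromethyl group and is doubly bonded to C2. C2 is joined to O5, and O5 to the methylene carbon C4. C4 is joined to C8, and C8 is doubly bonded to the terminal carbon C1. C7-C1 forms. O5-C4 breaks. C2-O5 rises to a double bond, which makes the aldehyde, and C4-C8 rises to a double bond as well. C7-C2 drops to a single bond. C8-C1 drops to a single bond. The reacting atoms make a ring of six atoms at the saddle point, and its shape is a boat.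

Now the forecast. The forecaster reasoned that all six atoms reorganise in one cyclic pass. It expected a boat to cost extra energy against a chair. The forecaster thought the trifluoromethyl group on C7 would make that carbon a poorer partner for C1, so the new carbon-carbon bond should be somewhat further advanced than in a bare system. The carbon-oxygen bond was expected to be about as far gone as usual, because the forecaster thought the oxygen lone pair would still push toward the carbonyl group. The forecaster argued that the cis placement of the trifluoromethyl group should make the boat penalty smaller. From this it guessed a barrier, a length for each of the two bonds, and a central transition state.

On to the geometry. The optimised saddle point has a single imaginary frequency of 388i cm-1, and the new carbon-carbon contact is C7-C1 at 2.46 Å at the transition state. The forecast of 2.20 Å for C7-C1 is 0.26 Å shorter than the calculated value. For scale, the finished bond is C7-C1 at 1.54 Å at the product end of the path. The ether bond starts as O5-C4 at 1.44 Å at the reactant end of the path, and the saddle point has O5-C4 at 2.02 Å at the transition state. The forecast of 1.95 Å for O5-C4 is 0.07 Å shorter than the calculated value and counts as a hit.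

A convention before the bond orders: bond orders are Wiberg bond orders in the IAO basis and charges are IAO charges, at B3LYP-D3(BJ)/def2-SVP. By that count, C7-C1 stands at 28% of its change in bond order at the transition state, and O5-C4 stands at 62% of its change in bond order. Averaged, the two forming and breaking bonds have made 45% of their change in bond order on average. As to where the saddle point lies on the path: the blind forecast that the transition state would be central holds: the saddle point is central.

Energies come next, and their convention is this: the level is ωB97M-V/def2-TZVP//B3LYP-D3(BJ)/def2-SVP in the gas phase and the energies are given in electronic energy, unless something else is named; a barrier is counted from the reactant at its lowest located minimum. The rearrangement has a reaction energy of -18.8 kcal/mol in electronic energy between the separate, relaxed molecules of the two sides at ωB97M-V/def2-TZVP//B3LYP-D3(BJ)/def2-SVP in the gas phase. A check on the medium: going from the gas phase to the SMD (solvation model based on density) continuum model of acetonitrile at B3LYP-D3(BJ)/def2-SVP, in electronic energy, moves the barrier, counted from the reactant at its lowest located minimum, by 0.6 kcal/mol, which counts as about the same. For the climb, the calculation finds a barrier in electronic energy above the reactant at its lowest located minimum at ωB97M-V/def2-TZVP//B3LYP-D3(BJ)/def2-SVP in the gas phase that comes to 35.5 kcal/mol. The blind forecast of 33.0 kcal/mol for the barrier in electronic energy above the reactant at its lowest located minimum at ωB97M-V/def2-TZVP//B3LYP-D3(BJ)/def2-SVP in the gas phase lies 2.5 kcal/mol under the calculated value.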